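I start with what the drawings give me. In `COC/[CH:1]=[S+:7]/[O-:5]` C1 carries one hydrogen and a methoxymethyl arm. C1 is double-bonded to S7, and S7 carries O5. The formal charges sit on that pair: plus on sulfur, minus on oxygen. In `C[C:8]#[C:6]Br` a triple bond joins C8 and C6. C8 carries a methyl group. C6 carries bromine.

C1 and O5 are the two ends that must bond to the alkyne. The alkyne also has two ends. That is my fork.

I write out one branch, the bromo-bearing carbon at oxygen path: `COC/[CH:1]=[S+:7]/[O-:5].C[C:8]#[C:6]Br>>COC[C@@H:1]1[S:7][O:5][C:6](Br)=[C:8]1C`. In it C1-C8 forms and O5-C6 forms. I write out the other, the bromo-bearing carbon at carbon path: `COC/[CH:1]=[S+:7]/[O-:5].C[C:8]#[C:6]Br>>COC[C@H:1]1[S:7][O:5][C:8](C)=[C:6]1Br`. In it C1-C6 forms and O5-C8 forms. C1-S7 drops to a single bond and C6-C8 drops to a double bond in both. Each product is drawn with a five-membered ring of C1, S7, O5 and the two alkyne carbons.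

What would one expect from these drawings alone? The forecaster reasoned that C1 would be the reactive end of the sulfur unit. It reasoned that the alkyne carbon meeting C1 would set the orientation. The forecaster thought that a bromine lone pair would push density onto C8. If C1 acted as an electrophile, positive charge at C6 should gain from that lone pair. If C1 acted as a nucleophile, negative charge at C6 should gain from the polarizable bromine. The forecaster argued that both pictures would join C1 to C8 and send O5 to C6. The forecaster expected that the bromo-bearing carbon at oxygen path would have the lower barrier. It also guessed a size for the gap between the two paths.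

Unless something else is named, an energy here is an electronic energy at ωB97M-V/def2-TZVP on geometries from B3LYP-D3(BJ)/def2-SVP in the gas phase, and a barrier is counted from the separated molecules. On the barriers, the blind forecast that the bromo-bearing carbon at oxygen path would have the lower barrier does not hold: the barrier in electronic energy above the separated molecules at ωB97M-V/def2-TZVP//B3LYP-D3(BJ)/def2-SVP in the gas phase on the bromo-bearing carbon at oxygen path, 25.7 kcal/mol, is higher than that on the bromo-bearing carbon at carbon path, 19.3 kcal/mol. The blind forecast of 2.5 kcal/mol for the gap by which the bromo-bearing carbon at oxygen path would lie below the other, both barriers taken in electronic energy above the separated molecules at ωB97M-V/def2-TZVP//B3LYP-D3(BJ)/def2-SVP in the gas phase, came out 8.9 kcal/mol too large.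

I go to the saddle points next. At each one the reacting atoms form a ring of five atoms. One shows C1-C8 at 2.28 Å and O5-C6 at 2.21 Å at the transition state of the bromo-bearing carbon at oxygen path. The other shows C1-C6 at 2.29 Å and O5-C8 at 2.21 Å at the transition state of the bromo-bearing carbon at carbon path. As for the position on the path, the transition state is early in both paths.

I turn to the charges now. Bond orders are Wiberg bond orders in the IAO basis and charges are IAO charges, at B3LYP-D3(BJ)/def2-SVP. The two paths are about the same in the charge on C1 and the charge on O5, all at the transition state. I look at the alkyne carbons instead. One saddle point carries a charge of -0.07 e on C8 at the transition state of the bromo-bearing carbon at oxygen path and a charge of -0.13 e on C6. The other carries a charge of -0.26 e on C6 at the transition state of the bromo-bearing carbon at carbon path and a charge of 0.06 e on C8.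

Now the two rings, `COC[C@@H]1SOC(Br)=C1C` and `COC[C@H]1SOC(C)=C1Br`. The reaction energy in electronic energy between the separate, relaxed molecules of the two sides at ωB97M-V/def2-TZVP//B3LYP-D3(BJ)/def2-SVP in the gas phase on the bromo-bearing carbon at carbon path, -60.5 kcal/mol, is lower than that on the bromo-bearing carbon at oxygen path, -56.2 kcal/mol.

I set the two barriers side by side. In the calculation, the barrier in electronic energy above the separated molecules at ωB97M-V/def2-TZVP//B3LYP-D3(BJ)/def2-SVP in the gas phase of the bromo-bearing carbon at carbon path lies 6.4 kcal/mol below that of the bromo-bearing carbon at oxygen path. I commit to the verdict: the bromo-bearing carbon at carbon path is favoured over the bromo-bearing carbon at oxygen path, of the paths computed. I finish with the method used for the geometries: the barrier in electronic energy above the separated molecules at B3LYP-D3(BJ)/def2-SVP in the gas phase on the bromo-bearing carbon at carbon path, 8.4 kcal/mol, is lower than that on the bromo-bearing carbon at oxygen path, 14.2 kcal/mol.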